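Student: In `C[CH:9]([CH:5]=[CH2:6])[CH:3](NN)[CH3:2]>>C/[CH:9]=[CH:5]\[CH3:6].NN[CH:3]=[CH2:2]`, which bonds change, and how high is the barrier?

Begin with what the drawing shows. The reactant `C[CH:9]([CH:5]=[CH2:6])[CH:3](NN)[CH3:2]` has C9 bonded to a methyl group, to the vinyl group made of C5 and C6, and to C3. C3 bears the hydrazino group and the methyl carbon C2, and H2 is one of the hydrogens on C2. The products are `C/[CH:9]=[CH:5]\[CH3:6]` and `[CH2:2]=[CH:3]NN`. Setting the two sides next to each other gives the list of changes. C9-C3 breaks. H2-C2 breaks. C6-H2 forms. C6-C5 drops to a single bond, C5-C9 rises to a double bond, and C3-C2 rises to a double bond. The atoms C6, C5, C9, C3, C2 and H2 make a ring of six at the transition state.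

What would one expect from the structures alone? A forecaster who saw no number reasoned that a carbon-carbon single bond and a carbon-hydrogen bond would both have to be weakened before the new bonds could repay the cost, so the barrier should be large. The forecaster thought that the lone pair of the nitrogen on C3 could feed electron density into the p orbital developing on C3. It reasoned that this help would make the cleavage of C9-C3 cheaper and would let it be the more advanced of the two breaking bonds. The forecaster also expected a small extra cost from the cis arrangement of the butene. For the geometry it expected C9-C3 to be stretched well beyond a normal single bond, while H2-C2 should be stretched less and should keep a larger share of its bond order.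

Now the saddle point itself. The calculation gives C6-H2 at 1.53 Å and H2-C2 at 1.31 Å and C9-C3 at 2.51 Å at the transition state. On the carbon-carbon distance: the forecast of 2.18 Å for C9-C3 came out 0.33 Å too short. On the carbon-hydrogen distance: the forecast of 1.38 Å for H2-C2 came out 0.07 Å too long, which counts as a hit.

How far has each bond come? A word on definitions: bond orders are Wiberg bond orders in the IAO basis and charges are IAO charges, at B3LYP-D3(BJ)/def2-SVP on the data set's geometries. For the two bonds to the hydrogen, the calculation finds that C6-H2 has made 37% of its change in bond order at the transition state, and H2-C2 has made 41% of its change in bond order. For the carbon-carbon bond, C9-C3 has made 72% of its change in bond order. On the two breaking bonds: the blind forecast that C9-C3 would be further along than H2-C2 at the transition state holds: at the transition state, C9-C3 is further along than H2-C2. Averaged over the set, the three forming and breaking bonds have made 50% of their change in bond order on average at the transition state, and the transition state is central. The pi bonds of the ring can be asked about too: the calculation gives C5-C9 with a bond order of 1.56 at the transition state and C3-C2 with a bond order of 1.32.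

Only now the energies, and the convention comes with them: barriers are counted from the reactant as the data set optimised it on its own; unless something else is named they are given in electronic energy, in the gas phase, at B3LYP-D3/TZVP. The RGD1 data set gives the energies, at B3LYP-D3/TZVP; ours, on the set's geometries, are the bond orders and charges, at B3LYP-D3(BJ)/def2-SVP; the set assigned the saddle point to this reaction with a trained classifier, and it reports no path followed from it at a DFT level. The calculation gives a barrier in electronic energy at B3LYP-D3/TZVP in the gas phase (above the reactant as the data set optimised it on its own) that comes to 49.8 kcal/mol. On the height of the barrier: the blind forecast of 46.0 kcal/mol for the barrier in electronic energy at B3LYP-D3/TZVP in the gas phase (above the reactant as the data set optimised it on its own) came out 3.8 kcal/mol too low. How do the two sides compare? The calculation gives a 16.9 kcal/mol reaction energy in electronic energy at B3LYP-D3/TZVP in the gas phase (between the molecules of the two sides, each as the data set optimised it on its own). For the back reaction, in which the two alkenes join again, it gives a reverse barrier in electronic energy at B3LYP-D3/TZVP in the gas phase (above the separate products, each as the data set optimised it on its own) that comes to 32.9 kcal/mol.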